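In `C[C:5]1=[CH:7][CH:1]=[CH:9]C1` a methyl group sits on C5, a ring carbon at one end of the four diene carbons C5, C7, C1 and C9. In `C1=CCC(c2ccccc2)=C1` a phenyl group sits on the same carbon, and nothing else differs. The aldehyde `[O:2]=[CH:8]C(F)F` carries a difluoromethyl group on its carbonyl carbon C8, which is doubly bonded to O2. For the methyl member the reaction as drawn is `C[C:5]1=[CH:7][CH:1]=[CH:9]C1.FC(F)[CH:8]=[O:2]>>C[C@:5]12C[C@H:9]([CH:1]=[CH:7]1)[O:2][C@@H:8]2C(F)F`. Two bonds form: C5-C8 and C9-O2. C7-C1 rises to a double bond, C5-C7 drops to a single bond, C1-C9 drops to a single bond and C8-O2 drops to a single bond. The varied group therefore stands directly on an atom that gains a bond, and in the product C5 is bonded to four carbon atoms.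

From the structures one would expect a phenyl group on C5 to conjugate with the ring double bond and to act as a donor to the diene in the reactant. The forecaster reasoned that this conjugation would be sacrificed as C5 rehybridizes during bond formation. The forecaster argued that the reactants would then be stabilised more than the transition state and that the barrier would go up. A methyl group on C5 should serve about equally well through that change. The forecaster concluded that the methyl member would have the lower barrier, and it guessed a size for the gap.

Unless the sentence names something else, read every energy as electronic energy at ωB97M-V/def2-TZVP on geometries from B3LYP-D3(BJ)/def2-SVP in the gas phase and every barrier as measured from the separated molecules. On the order of the two barriers, the blind forecast that the methyl member would have the lower barrier holds: the barrier in electronic energy above the separated molecules at ωB97M-V/def2-TZVP//B3LYP-D3(BJ)/def2-SVP in the gas phase for the phenyl member, 14.2 kcal/mol, is higher than that for the methyl member, 12.8 kcal/mol. The blind forecast of 2.5 kcal/mol for the gap by which the methyl member would lie below the other, both barriers taken in electronic energy above the separated molecules at ωB97M-V/def2-TZVP//B3LYP-D3(BJ)/def2-SVP in the gas phase, came out 1.1 kcal/mol too large, which counts as a hit. Stated as one difference, the barrier in electronic energy above the separated molecules at ωB97M-V/def2-TZVP//B3LYP-D3(BJ)/def2-SVP in the gas phase of the phenyl member lies 1.4 kcal/mol above that of the methyl member.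

The transition states come next. Charges are IAO charges and bond orders are Wiberg bond orders in the IAO basis, at B3LYP-D3(BJ)/def2-SVP. The varied group stands on C5. The first atom to ask about is therefore C5 itself, one end of the forming C5-C8 bond. The calculation gives a charge of 0.03 e on C5 at the transition state of the methyl member beside a charge of 0.01 e on C5 at the transition state of the phenyl member. For the two forming bonds C5-C8 and C9-O2 and the other reacting atoms, the two members are about the same in the mean share of their change in bond order that the two forming bonds have made, the charge on C9, the charge on C8 and the charge on O2, all at the transition state. How evenly the bonds change is a separate question, and here the synchronicity at the transition state of the methyl member, 0.83, is smaller than that at the transition state of the phenyl member, 0.91. As for the position along the path, the transition state is central in both members.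

At the end of the step, the reaction energy in electronic energy between the separate, relaxed molecules of the two sides at ωB97M-V/def2-TZVP//B3LYP-D3(BJ)/def2-SVP in the gas phase for the phenyl member, -15.3 kcal/mol, is higher than that for the methyl member, -18.6 kcal/mol. Another pair of barriers comes from the method behind the geometries: the barrier in electronic energy above the separated molecules at B3LYP-D3(BJ)/def2-SVP in the gas phase for the methyl member, 8.5 kcal/mol, is lower than that for the phenyl member, 11.2 kcal/mol.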